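`C=[C:5](C)[C:8](=[O:7])/[C:3](C)=N\O`

The bond C3-C5 forms, and C8-C3 and C8-C5 break, in the reaction `C=[C:5](C)[C:8](=[O:7])/[C:3](C)=N\O>>[O+:7]#[C-:8].C=[C:5](C)/[C:3](C)=N\O`. Sorted by what happens to the bonds, this step stands with steps that start from one molecule, from two public data sets, recomputed at one level, in which likewise a carbon-carbon bond forms, two carbon-carbon bonds break and a carbon-oxygen double bond becomes a triple bond. The sorting looks at the changing bonds and at which of them share an atom, at nothing beyond in the molecule; the members hold up to 10 non-hydrogen atoms. The reactant `C=[C:5](C)[C:8](=[O:7])/[C:3](C)=N\O` is an open-chain ketone whose carbonyl carbon C8 carries O7 by a double bond and has two carbon neighbours. One neighbour, C5, is an alkene carbon that bears a methyl group and a double bond to a terminal methylene group. The other neighbour, C3, bears a methyl group and a double bond to the nitrogen of an oxime, and that nitrogen carries the hydroxyl group. C8 stands between C3 and C5, and the reactant has no bond joining those two atoms. In the same step, C8-O7 rises to a triple bond. At the saddle point, C3, C5 and C8 form a three-membered ring with O7 outside it. One product is carbon monoxide, `[C-:8]#[O+:7]`, drawn with a formal negative charge on C8 and a formal positive charge on O7. The other product, `C=[C:5](C)/[C:3](C)=N\O`, has a new C3-C5 single bond, and C3 and C5 each bear the other in place of C8. The two barriers told here count from the minimum at the reactant end of the path; in this class one molecule passes through the saddle point; all at B3LYP-D3(BJ)/def2-SVP in the gas phase, the geometries and harmonic frequencies too. At absolute zero the vibrations still hold energy, the zero-point energy; its change up to the saddle point corrects the electronic barrier. This step's barrier: 80.5 kcal/mol in electronic energy, 77.4 kcal/mol with zero-point energy; the correction is -3.1 kcal/mol. 36 steps of the class are counted: their median correction is -3.2 kcal/mol, and four of five run from -4.1 kcal/mol to -2.7 kcal/mol; this step's correction lies inside that range. With 3.2 kcal/mol taken off, the electronic barrier met the barrier with zero-point energy within 0.9 kcal/mol in at least four of five counted steps; the same serves for a further step of the class. On this step the rule predicts 77.3 kcal/mol, the calculation finds 77.4 kcal/mol, 0.1 kcal/mol away, inside the margin.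

How often such an estimate holds was counted on some computed cases of the class; for further cases it may hold less often.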